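In `C=[CH:3][N:1]=[C:5](C)[CH3:6]>>C=[C:3]=[N+:1]=[C-:5]C.[CH4:6]`, the bond to be made is C6-H3, the bonds to be broken are C6-C5 and C3-H3, and C3-N1 rises to a double bond. A class means here the same pattern of bonds that form, break or change their order, between the same elements; its members are steps of two public data sets, computed anew. The reactant `C=[CH:3][N:1]=[C:5](C)[CH3:6]` is an open-chain imine of five carbon atoms and one nitrogen atom, and it carries no formal charge. Its nitrogen, N1, is joined to C3 by a single bond and to C5 by a double bond. C3 belongs to a vinyl group: it bears the hydrogen H3 and a double bond to an unlabelled terminal methylene carbon. C5 bears two methyl groups, which are alike as drawn, and C6 is the carbon of one of them. C3 and C5 are both bonded to N1, so the two carbon atoms that each lose a partner stand on either side of the nitrogen. H3 starts on C3 and ends on C6, and the methyl carbon C6 departs with it in the same step. One molecule thus gives two: methane, `[CH4:6]`, which consists of C6 with the former H3 and its three original hydrogens, and the chain `C=[C:3]=[N+:1]=[C-:5]C`. What is new in the chain is the double bond between C3 and N1. C3 now bears two double bonds and no hydrogen, N1 bears a formal positive charge, and C5 bears a formal negative charge beside its one remaining methyl group. The methylene end and the remaining methyl group take part in none of the listed bond changes.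

Gas phase, electronic energies, barriers from the minimum at the reactant end of the path; the geometries come from B3LYP-D3(BJ)/def2-SVP. +0.4 kcal/mol: by so much this step's barrier moves from M06-2X/def2-TZVP, 95.9 kcal/mol, to ωB97M-V/def2-TZVP, 96.3 kcal/mol. For that change the class's median is +0.4 kcal/mol over 79 steps computed alike; eight of ten lie between -0.1 kcal/mol and +0.8 kcal/mol; this step lies inside that span. The class's median move, +0.4 kcal/mol, is small: what counts on a next step of this class computed alike is the allowance: the barrier at M06-2X/def2-TZVP with the median added came within 0.5 kcal/mol of the barrier at ωB97M-V/def2-TZVP in eight of ten or more of these steps. For this step too the sum came within the allowance: 96.3 kcal/mol, 0.0 kcal/mol from its barrier at ωB97M-V/def2-TZVP; without the median added the miss is 0.4 kcal/mol; this step is one of the 79 steps counted.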